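Which bonds have to be made and broken in `c1ccc(C/[CH:4]=[CH:3]/[CH2:5][B:6]2OCCO2)cc1>>c1ccc(C[C@@H:4]([CH:3]=[CH2:5])[B:6]2OCCO2)cc1`? B6-C4 forms and B6-C5 breaks. In the same step, C5-C3 rises to a double bond and C3-C4 drops to a single bond.

As drawn, from left to right, this step is a 1,3-borotropic shift of an allylboron compound.

What does the reactant carry at these atoms? The reacting chain has three carbons, C4, C3 and C5, and its double bond is drawn trans between C4 and C3. C5 is a methylene group with two hydrogens, bonded to C3 and to B6. C3 bears one hydrogen. C4 bears one hydrogen and a benzyl group, whose methylene carbon links C4 to a phenyl ring.

What stands on the boron? Besides C5, B6 is bonded to two oxygen atoms. A two-carbon bridge links these oxygens. Boron, both oxygens and both bridge carbons make up a five-membered ring, and this ring appears unchanged on both sides of the arrow.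

What does the product carry? B6 is now bonded to C4 and keeps its two oxygen atoms. C4 bears one hydrogen, the benzyl group, B6 and C3. These are four different substituents, and the product is drawn with one definite configuration at C4. C3 bears one hydrogen, and C5 is a methylene end with two hydrogens; the two carbons make up a vinyl group on C4.

What kind of carbon holds the boron on each side? In the reactant, C5 has one carbon neighbour, C3. In the product, C4 has two carbon neighbours, C3 and the benzyl methylene carbon. The double bond differs as well: in the reactant each of its carbons bears one carbon substituent, while in the product C3 bears one and C5 bears none.

Does any atom join or leave? Reactant and product are made of the same atoms, and the two are isomers. The phenyl ring and the benzyl methylene carbon stand unchanged on both sides. The boron stands at one end of the three-carbon chain on the left and at the other end on the right.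

How far a bond has come means the share that it has made of its change in Wiberg bond order between the path's two ends; energies are electronic, at B3LYP-D3(BJ)/def2-SVP, in the gas phase, counted from the minimum at the reactant end of the path. The barrier comes to 40.5 kcal/mol, the reaction energy to +1.6 kcal/mol. The saddle point has B6-C4 at 1.80 Å (bond order 0.53) and B6-C5 at 1.91 Å (bond order 0.46).

The 52 steps of its class, computed alike, have a median of 54% for how far the two forming and breaking bonds have come at the saddle point, and eight of ten lie between 51% and 58%; here it is 54% on the mean: this step lies inside that span. Cut in two at their median reaction energy, +5.4 kcal/mol, these steps stand so: the less uphill half has its saddle points at a median of 53%, the other half at 54%: within a point of each other: in this class the two halves do not part; this step is of the less uphill half. Beside two other classes computed alike, from the most downhill on, each with its median reaction energy and the median of how far the bonds have come at its saddle points: 333 steps of the kind an intramolecular Diels-Alder reaction: -36.3 kcal/mol, 35%; 219 steps of the kind a Diels-Alder reaction of an azine with an alkene: -6.8 kcal/mol, 42%; this step's own class, 52 steps: +5.4 kcal/mol, 54%. On a next step of this step's class allow for 4 points to either side of the class's median: eight of ten or more of its steps lie within that. At the more reliable ωB97M-V/def2-TZVP the median reaction energy for the Diels-Alder reaction of an azine with an alkene would be about -13 kcal/mol in place of -6.8 kcal/mol.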